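The structures as drawn are `CCOC(=O)[C@@](c1ccc(OC)cc1)(c1cc(Cl)nc(SC)c1)[OH:9].CC(C)[C:4](=O)[n+:6]1ccc(N2CCCC2)cc1.C[C:7](=O)[O-:2]>>CCOC(=O)[C@@](c1ccc(OC)cc1)(c1cc(Cl)nc(SC)c1)[O:9][C:4](=O)C(C)C.C[C:7](=O)[OH:2].c1c[n:6]ccc1N1CCCC1`. On the left, O9 is the hydroxyl oxygen of the substrate, and the carbon that bears it also carries an ethyl ester group, a phenyl ring with a methoxy group, and a pyridine ring with a chlorine and a methylthio group. That carbon has four substituents and no hydrogen. C4 is the carbonyl carbon of the isobutyryl pyrrolidinopyridinium: it bears an isopropyl group and the carbonyl oxygen, and it is bonded to N6, the positively charged ring nitrogen. The ring carbon opposite N6 carries a five-membered pyrrolidine ring. The acetate brings O2, which is bonded to C7 and carries the negative formal charge. As drawn, the step is an acyl transfer from an acyl pyridinium ion to an alcohol, with a carboxylate taking the proton.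

The products show what must change. O9-C4 forms and C4-N6 breaks. H9-O2 forms and O9-H9 breaks. On the right, the pyridine with its pyrrolidine ring stands as a neutral molecule. O9 stands in both O9-C4 and O9-H9, C4 in both O9-C4 and C4-N6, and H9 in both O9-H9 and H9-O2. GFN2-xTB gave the bond orders, of Wiberg's kind. How long are these bonds at the transition state? Where does H9 sit between O9 and O2? How much bond does C4 hold to O9 and to N6?

The reactant side has C4-N6 at 1.47 Å at the reactant end, beside O9-H9 at 1.03 Å at the path's start. The saddle point shows an O9-C4 separation of 1.75 Å and H9-O2 at 1.01 Å and C4-N6 at 1.59 Å and O9-H9 at 1.60 Å. The product side has O9-C4 at 1.36 Å in the path's last minimum, beside H9-O2 of length 0.98 Å at the product end. For the bonds at C4, the calculation yields an O9-C4 bond order of 0.52 in the transition structure and a C4-N6 bond order of 0.73. For the bonds at H9, the optimised structure has an H9-O2 bond order of 0.73 and an O9-H9 bond order of 0.10. Turning to the acetate, the computation returns a C7-O2 bond order of 1.21.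

What remains is the energy: how high does the barrier lie, and what is the reaction energy? A neural network potential named OrbMol v2 produced the geometries and energies. The potential was trained to match ωB97M-V/def2-TZVPD. A small network trained on related steps at the potential's target DFT level corrected each electronic energy. Barriers count from the minimum on the reactant side, in gas-phase electronic energy; at the reactant end the molecules form one complex. For this step the calculation shows a 13.6 kcal/mol barrier. The computed balance of the step is a reaction energy that comes to -10.2 kcal/mol, between the path's two minima, where the products lie together as one complex. The barrier starts from a single arrangement and conformer of the partners, and a lower one is not ruled out. Electronic energies include no zero-point energy, while a hydrogen moves in this step. The path ends with the pyridine off the carbon, and a shallow adduct in between cannot be ruled out at the reference level.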